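`C[N:1](C)[CH:5](O)[C-:9]=[NH2+:6]`

Two bonds carry this rearrangement, and it pays to name them with care. N1-C9 forms, and N1-C5 breaks. The reactant is `C[N:1](C)[CH:5](O)[C-:9]=[NH2+:6]` and the product is `C[N:1](C)/[C:9]([NH2:6])=[CH:5]\O`. In the reactant the dimethylamino nitrogen N1 is attached to C5, the carbon that also bears the hydroxyl group and a hydrogen. C5 is joined to C9, which is drawn with a negative formal charge and a double bond to N6, and N6 is drawn with the positive formal charge. In the product N1 stands on C9, next to the amino group of N6, and no formal charges remain in the drawing. The drawn structures also show that C9-N6 drops to a single bond and that C9-C5 rises to a double bond. The dimethylamino group thus moves from one carbon to its neighbour, and N1, C5 and C9 make up a ring of three atoms at the transition state.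

What has to be known before this shift can be pictured? Does the nitrogen let go of its old carbon while it takes hold of the new one, or does one event come ahead of the other? Where on the path does the transition state lie? And how high is the climb?

None of these can be asked without agreed terms. For the bonds, the bond orders are of Wiberg's kind, in the IAO basis. For the heights, energies are given in electronic energy at B3LYP-D3(BJ)/def2-SVP in the gas phase, unless something else is named, and a barrier is counted from the minimum at the reactant end of the path.

The place to look at the reactant end is the pair of distances from N1, one to each carbon of the ring. The calculation gives a point there: at 26% of the stretch of the path in which the bonds change the electronic energy at B3LYP-D3(BJ)/def2-SVP in the gas phase is 14.4 kcal/mol above the minimum at the reactant end of the path, with N1-C9 at 1.92 Å (bond order 0.33), N1-C5 at 1.49 Å (0.88).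

Is one point enough to settle a sequence? A sceptic wants the whole path judged, and on that the calculation finds that along the path N1-C9 changes before N1-C5.

The next thing to watch is the same pair of distances where the energy of the path reaches its top. What does N1 still hold of C5 there, and what does it already hold of C9? The calculation gives a point close by: at 75% of the stretch of the path in which the bonds change the electronic energy at B3LYP-D3(BJ)/def2-SVP in the gas phase is 35.9 kcal/mol above the minimum at the reactant end of the path, with N1-C9 at 1.52 Å (bond order 0.83), N1-C5 at 1.88 Å (0.46). As for the saddle point itself, the calculation finds that the transition state lies at 76% of the stretch of the path in which the bonds change.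

That leaves the height of the climb, and the question of how it stands when the energy is evaluated a second way on the same geometries. For the path as followed, the calculation gives a barrier of 35.9 kcal/mol in electronic energy above the minimum at the reactant end of the path at B3LYP-D3(BJ)/def2-SVP in the gas phase. Beside it the calculation gives a barrier of 38.6 kcal/mol in electronic energy above the minimum at the reactant end of the path at ωB97M-V/def2-TZVP//B3LYP-D3(BJ)/def2-SVP in the gas phase.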